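The forecaster saw the drawn reaction, `C[NH:6][CH2:9]C.CC(C)(O)[CH:5]=[O:8]>>CC(C)(O)[CH:5]([O:8][CH2:9]C)[NH:6]C`, together with the bonds that change, the level and the medium; it saw no number of the calculation. Partner A is `CC(C)(O)[CH:5]=[O:8]`, which bears C5 and O8, and partner B is `C[CH2:9][NH:6]C`, which bears N6 and C9. N6 bears C9, the methylene end of an ethyl group, as well as a methyl group and a hydrogen. C5 and O8 form the aldehyde group, and C5 is joined to a carbon bearing a hydroxyl group and two methyl groups. In the step as drawn, C5-N6 forms, O8-C9 forms and C9-N6 breaks, and C5-O8 drops to a single bond. At the transition state the reacting atoms C5, N6, C9 and O8 form a ring of four atoms.

The forecaster reasoned that the C5-N6 contact by itself would be easy. The forecaster judged the move of a saturated carbon from nitrogen to oxygen to be the expensive part. It pictured C9 partly bonded to both heteroatoms in the shape of an alkyl cation. It reasoned that an ethyl group would give such a bridged carbon only weak help. It also reasoned that no solvent would be there to ease the charge separation. The forecaster concluded that this migration should set the height of the barrier. A transfer of C9 between two first-row atoms of similar size should look symmetric. The forecaster expected C9-N6 and O8-C9 to stretch to one shared length. The forecaster assumed that the bonds made and broken would stand at a like stage. It assumed that the carbonyl would already be substantially pyramidalized. It concluded that the transition state would lie centrally along the path.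

The energies come next. Unless something else is named, an energy here is an electronic energy at ωB97M-V/def2-TZVP on geometries from B3LYP-D3(BJ)/def2-SVP in the gas phase, and a barrier is counted from the complex of the two partners. On the geometries optimised at B3LYP-D3(BJ)/def2-SVP, the saddle point's and those of the minima on both sides, the barrier in electronic energy above the complex of the two partners in the gas phase comes to 61.4 kcal/mol at B3LYP-D3(BJ)/def2-SVP, 65.7 kcal/mol at M06-2X/def2-TZVP and 63.7 kcal/mol at ωB97M-V/def2-TZVP. The blind forecast of 65.0 kcal/mol for the barrier in electronic energy above the complex of the two partners at ωB97M-V/def2-TZVP//B3LYP-D3(BJ)/def2-SVP in the gas phase lies 1.3 kcal/mol over the calculated value and counts as a hit. Across the whole step the calculation arrives at a reaction energy in electronic energy between the minima at the two ends of the path at ωB97M-V/def2-TZVP//B3LYP-D3(BJ)/def2-SVP in the gas phase that comes to -6.5 kcal/mol.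

The crossing itself is a genuine saddle, with a single imaginary frequency of 516i cm-1. C9-N6 makes up 56% of the stretching of the three forming and breaking bonds in the imaginary mode, and O8-C9 makes up 42% of the stretching of the three forming and breaking bonds in the imaginary mode. C5-N6 makes up 3% of the stretching of the three forming and breaking bonds in the imaginary mode.

Now the geometry around the migrating carbon. The bond that breaks appears with C9-N6 at 1.46 Å at the reactant end of the path and C9-N6 at 2.18 Å at the transition state. The forecast of 2.05 Å for C9-N6 is 0.13 Å shorter than the calculated value and counts as a hit. On the oxygen side the optimised structures have O8-C9 at 1.42 Å at the product end of the path and O8-C9 at 2.15 Å at the transition state. The forecast of 2.05 Å for O8-C9 is 0.10 Å shorter than the calculated value and counts as a hit. The bond from nitrogen to the aldehyde carbon appears with C5-N6 at 1.49 Å and C5-N6 at 1.44 Å at the product end of the path.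

By bond order is meant the Wiberg bond order in the IAO basis, by charge the IAO charge, at B3LYP-D3(BJ)/def2-SVP. On the carbonyl oxygen the calculation has -0.41 e on O8 at the reactant end of the path and -0.63 e on O8 at the transition state. On the amine nitrogen it has -0.37 e on N6 at the reactant end of the path and -0.27 e on N6 at the transition state. Partner A has taken up 0.40 e of charge at the transition state, and partner B has given up 0.40 e of charge at the transition state.

What remains is how far each bond has come. The three bonds that form and break show C5-N6 with a bond order of 0.92 at the transition state, O8-C9 with a bond order of 0.36 and C9-N6 with a bond order of 0.41. The carbonyl bond shows C5-O8 with a bond order of 1.11. C5-N6 stands at 89% of its change in bond order, O8-C9 stands at 38% of its change in bond order, and C9-N6 stands at 60% of its change in bond order. The bonds made and broken are thus further apart in stage than the forecaster assumed, with C5-N6 well ahead. On average the three forming and breaking bonds stand at 62% of their change in bond order, with a synchronicity of 0.79 at the transition state. The blind forecast that the transition state would be central does not hold: the saddle point is late.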